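I start from the drawn reaction: `CC(C)(O)C(C)(C)[C-:2]=[NH2+:1].[H][H]>>CC(C)(O)C(C)(C)[CH2:2][NH2:1]`. C2 carries the formal negative charge and N1 the formal positive charge. C2 is bonded to a carbon with two methyl groups, and the next carbon along bears two methyl groups and a hydroxyl group. N1 bears two hydrogens on both sides of the arrow. C2 bears no hydrogen on the left and two on the right. So both atoms of the hydrogen molecule end up on C2. Ha-Hb breaks. C2-Ha forms and C2-Hb forms, in the same step. C2-N1 drops to a single bond. I commit to that: two bonds form, one breaks.

At the saddle point, three of the four named atoms form a ring, and a bond that changes lies outside it. That saddle point and the minima on both sides were optimised at B3LYP-D3(BJ)/def2-SVP in the gas phase. Every other level is a single point on those geometries. Two questions stay open. How high is the barrier at the geometry's own level? What does each other level give, and by how much does it differ?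

Now the energies. Unless something else is named, an energy here is an electronic energy at B3LYP-D3(BJ)/def2-SVP in the gas phase, and a barrier is counted from the separated molecules. The calculation gives a 19.4 kcal/mol barrier in electronic energy above the separated molecules at B3LYP-D3(BJ)/def2-SVP in the gas phase. I keep the same basis set for the next single point. It yields a 22.3 kcal/mol barrier in electronic energy above the separated molecules at B3LYP/def2-SVP//B3LYP-D3(BJ)/def2-SVP in the gas phase. Going from B3LYP-D3(BJ)/def2-SVP to B3LYP/def2-SVP//B3LYP-D3(BJ)/def2-SVP, in electronic energy in the gas phase, raises the barrier, counted from the separated molecules, by 2.9 kcal/mol.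

Now I change the basis set as well. One single point gives a 26.9 kcal/mol barrier in electronic energy above the separated molecules at M06-2X/def2-TZVP//B3LYP-D3(BJ)/def2-SVP in the gas phase. Going from B3LYP-D3(BJ)/def2-SVP to M06-2X/def2-TZVP//B3LYP-D3(BJ)/def2-SVP, in electronic energy in the gas phase, raises the barrier, counted from the separated molecules, by 7.5 kcal/mol. I take the last level in the same way. Here I get a 25.8 kcal/mol barrier in electronic energy above the separated molecules at ωB97M-V/def2-TZVP//B3LYP-D3(BJ)/def2-SVP in the gas phase. Going from B3LYP-D3(BJ)/def2-SVP to ωB97M-V/def2-TZVP//B3LYP-D3(BJ)/def2-SVP, in electronic energy in the gas phase, raises the barrier, counted from the separated molecules, by 6.4 kcal/mol.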